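Bonds first: in this drawing, `c1cc([N+:9]([BH3-:1])=[CH2:3])co1>>c1cc([N:9]([BH2:1])[CH3:3])co1`, H1-C3 forms and B1-H1 breaks. The step drawn here, read from left to right, is a hydride shift from boron to carbon in the Lewis adduct of a borane and an imine. The step starts from the Lewis adduct of the borane and the imine, and the B-N bond stays; the saddle point and the path are computed here for that adduct alone, in the gas phase. What do you have on the left? A single molecule in which N9 carries a formal plus charge and B1 a formal minus charge, and B1 holds three hydrogens, H1 among them. What else sits on N9? There is C3, a methylene end joined to it by a double bond, and a five-membered ring of four carbons and one oxygen, attached through a ring carbon one atom removed from the oxygen. Now the right side. H1 leaves B1 and stands on C3, which ends as a methyl group, and C3-N9 drops to a single bond. Where are the formal charges now? Both are gone, and B1 holds two hydrogens. The geometries are those optimised in the gas phase, and a solvent model enters by single-point energies on them; a barrier is counted from the reactant at its lowest located minimum; all barriers rest on electronic energies from B3LYP-D3(BJ)/def2-SVP. The barrier of this step is 29.0 kcal/mol in the gas phase, 31.9 kcal/mol in a conductor-like polarizable continuum model of acetonitrile; that makes a shift of +2.9 kcal/mol. Among the steps counted for the class, 108 in all, the shift of the barrier has +2.7 kcal/mol as its median and +1.9 kcal/mol to +3.3 kcal/mol as the span of eight in ten; this step belongs to those counted and lies within that span. Turning to a further step of this class, add 2.7 kcal/mol to the value in the gas phase, and the result estimates that step's barrier in the conductor-like model of acetonitrile; the margin that goes with the estimate is 0.8 kcal/mol, the farthest that the span runs from its median; such a margin leaves the continuum model's own error aside. Carried out on this step, the rule gives 29.0 kcal/mol plus 2.7 kcal/mol, that is 31.7 kcal/mol, beside 31.9 kcal/mol computed in the conductor-like model of acetonitrile, so that 0.2 kcal/mol lies between the two, inside the margin; without the 2.7 kcal/mol of the rule the gap is 2.9 kcal/mol.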